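Let us begin with what you can read straight off the drawing, the groups on and next to the reacting atoms: `C/[N+:7]([CH2-:2])=[CH:3]/C#N.N#CC[CH:6]=[CH2:4]>>C[N:7]1[CH2:2][CH2:4][C@H:6](CC#N)[C@@H:3]1C#N`. The step drawn here, read from left to right, is a 1,3-dipolar cycloaddition of an azomethine ylide to an alkene.

Take the ylide, the molecule on the left. What sits on its central atom? N7 carries a methyl group and a formal positive charge. It has a single bond to C2, a bare methylene end with a formal negative charge, and a double bond to C3. And C3? It holds one hydrogen and a cyano group, attached directly. The two carbon ends of the ylide differ, then: C2 bears two hydrogens and nothing else, and C3 bears the cyano group.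

Now the alkene. Its double bond joins C6 to C4. C4 is a terminal methylene with two hydrogens. C6 holds one hydrogen and a cyanomethyl group, which places this molecule's cyano group one carbon away from the reacting atom.

Which bonds change? Two bonds form: C3-C6 joins the cyano-bearing end of the ylide to the substituted carbon of the alkene, and C2-C4 joins the two methylene ends. C6-C4 drops to a single bond, and so does C3-N7.

What is new in the product, `C[N:7]1[CH2:2][CH2:4][C@H:6](CC#N)[C@@H:3]1C#N`? You have a five-membered ring of N7, C2, C4, C6 and C3, with no formal charges. C3 now bears the cyano group and C6 the cyanomethyl group within that ring, and both are stereocentres as drawn.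

Both barriers are electronic energies in the gas phase, counted from the complex of the two partners, on geometries from B3LYP-D3(BJ)/def2-SVP. From the separated molecules this step's barrier at M06-2X/def2-TZVP reads 1.0 kcal/mol; they first bind to a complex 8.8 kcal/mol below them, and from that complex the barriers here are counted. This step's barrier reads 9.8 kcal/mol at M06-2X/def2-TZVP and 10.1 kcal/mol at ωB97M-V/def2-TZVP, a move by +0.3 kcal/mol. Over 308 steps of the class, computed alike, that change has a median of -0.3 kcal/mol; its middle eight tenths run from -0.6 kcal/mol to +0.2 kcal/mol: this step lies over the upper end of that span. The class's median move, -0.3 kcal/mol, is small: what counts on a next step of this class computed alike is the allowance: the barrier at M06-2X/def2-TZVP with the median added came within 0.5 kcal/mol of the barrier at ωB97M-V/def2-TZVP in eight of ten or more of these steps. This step's own sum, 9.5 kcal/mol, misses its barrier at ωB97M-V/def2-TZVP by 0.6 kcal/mol: more than the allowance; with nothing added the two barriers lie 0.3 kcal/mol apart; this step is itself among the 308 steps counted.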